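The forecaster saw only the drawn structures, the list of bonds that change and the question asked; no energy, no distance and no bond order of the calculation was at hand. The drawn reaction is `o1[cH:5][cH:3][cH:9][cH:2]1.O=[N+]([O-])/[CH:6]=[CH:8]/C(F)(F)F>>O=[N+]([O-])[C@@H:6]1[C@@H:5]2O[C@@H:2]([CH:9]=[CH:3]2)[C@H:8]1C(F)(F)F`. In the naming used below, partner A is `[cH:9]1[cH:3][cH:5]o[cH:2]1`, which bears C2, C3, C5 and C9, and partner B is `O=[N+]([O-])/[CH:6]=[CH:8]/C(F)(F)F`, which bears C6 and C8. Partner A is a five-membered ring with one oxygen and four carbons. In partner B the nitro group stands on C6 and the trifluoromethyl group on C8. Two new carbon-carbon bonds are to be made: C5-C6 forms and C2-C8 forms. In the product the oxygen of the five-membered ring bridges C2 and C5, and the path asked for is the exo one, through a ring of six reacting atoms.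

The forecaster reasoned that the nitro group is the stronger acceptor of the two groups on the alkene. It reasoned that this group polarises the double bond, so that C8 would be the carbon attacked by C2. At the saddle point C2-C8 was therefore expected to be the closer of the two contacts, while C5-C6 was expected to remain a wide gap. The forecaster thought that negative charge would gather on C6 during this approach. The trifluoromethyl group on C8 was expected to push the C2-C8 distance somewhat outward. The same group was expected to add something to the barrier, and the forecaster thought that its pull on the electrons of the alkene would give part of that back. The forecaster argued that partner A gives up the delocalisation of its ring reluctantly, so that the barrier should stay in a middle range. With one contact tight and the other wide, the forecaster judged that the transition state would be central.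

The geometry of the optimised saddle point comes before any energy. Its vibrational analysis has a single imaginary frequency of 472i cm-1. For the contact at the carbon that bears the nitro group, the calculation finds a C5-C6 distance of 2.27 Å at the transition state. The forecast of 2.60 Å for C5-C6 came out 0.33 Å too long. At the carbon that bears the trifluoromethyl group the structure has a C2-C8 distance of 1.99 Å. On this second contact, the forecast of 2.15 Å for C2-C8 came out 0.16 Å too long.

How far the electrons have moved at this geometry is a separate question from distance, and it needs a definition: by bond order is meant the Wiberg bond order in the IAO basis, by charge the IAO charge, at B3LYP-D3(BJ)/def2-SVP. Counted in this way, C5-C6 has covered 35% of the way to its product bond order at the transition state, and C2-C8 has covered 53% of the way to its product bond order. As for the pair, on average the two forming bonds stand at 44% of their change in bond order. Regarding the place of the saddle point along the change, the blind forecast that the transition state would be central holds: the transition state is central. The flow of charge between the two molecules can be read at the same point: partner A has given up 0.27 e of charge at the transition state.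

The height of the saddle point remains. The convention for the energies is this: barriers are counted from the separated molecules; unless something else is named they are given in electronic energy, in the gas phase, at ωB97M-V/def2-TZVP//B3LYP-D3(BJ)/def2-SVP. At the level of the geometry the barrier can be taken apart: the 20.0 kcal/mol of electronic energy to distort partner A, the 16.6 kcal/mol of electronic energy to distort partner B and the electronic interaction energy of -28.5 kcal/mol between them add up to the barrier of 8.1 kcal/mol in electronic energy above the separated molecules at B3LYP-D3(BJ)/def2-SVP in the gas phase. Single points on the same geometry with a triple-zeta basis yield a barrier in electronic energy above the separated molecules at PBE0-D3(BJ)/def2-TZVP//B3LYP-D3(BJ)/def2-SVP in the gas phase that comes to 8.4 kcal/mol. Another functional has a barrier in electronic energy above the separated molecules at M06-2X/def2-TZVP//B3LYP-D3(BJ)/def2-SVP in the gas phase that comes to 11.7 kcal/mol. The reference method of the text arrives at a barrier in electronic energy above the separated molecules at ωB97M-V/def2-TZVP//B3LYP-D3(BJ)/def2-SVP in the gas phase that comes to 12.0 kcal/mol. The blind forecast of 15.0 kcal/mol for the barrier in electronic energy above the separated molecules at ωB97M-V/def2-TZVP//B3LYP-D3(BJ)/def2-SVP in the gas phase came out 3.0 kcal/mol too high.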